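A student asks: in `O=[C:9]([N:6]=[N+:3]=[N-:7])[c:4]1ccccc1Oc1ccccc1>>[N:7]#[N:3].O=[C:9]=[N:6][c:4]1ccccc1Oc1ccccc1`, what does it take to make C4-N6 and to break C4-C9 and N6-N3?

The step drawn here, read from left to right, is a Curtius rearrangement.

Let us take the left side first, which is a single molecule, an acyl azide. C9 is a carbonyl carbon: it carries a doubly bonded oxygen and has two further partners, the ring carbon C4 and the nitrogen N6. N6 is the inner end of a chain of three nitrogens, N6, N3 and N7, drawn with double bonds along its length, a formal plus charge on N3 and a formal minus charge on N7. C4 belongs to a benzene ring. The ring carbon beside C4 carries an ether oxygen, and that oxygen links to a second benzene ring.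

The right side has two molecules. One is dinitrogen, made of N7 and N3 joined by a triple bond. The other is an isocyanate, in which N6 stands between C4 and C9, and C9 has double bonds to its oxygen and to N6.

Now the bonds, one at a time. C4-C9 breaks and C4-N6 forms: C4 passes from C9 to N6. N6-N3 breaks, and N3 leaves with N7 as the separate dinitrogen molecule. C9-N6, drawn single on the left, rises to a double bond. N3-N7, drawn double on the left, rises to a triple bond. On the right side, no atom carries a formal charge.

Each reaction energy is taken between the separate, relaxed molecules of the two sides; the two levels differ in how the energy is computed, not in the structures: the geometries are those of B3LYP-D3(BJ)/def2-SVP; the comparison is of electronic energies in the gas phase.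

From B3LYP/def2-SVP to B3LYP-D3(BJ)/def2-SVP this step's reaction energy goes from -52.0 kcal/mol to -48.3 kcal/mol; the shift is +3.7 kcal/mol.

Over 224 counted steps of this class, shifts run from +2.4 kcal/mol to +3.8 kcal/mol in eight cases of ten, with a median of +3.2 kcal/mol; this step, one of those counted, lies inside that span.

For a further step of this class, the class's rule gives that step's reaction energy at B3LYP-D3(BJ)/def2-SVP as the one at B3LYP/def2-SVP plus 3.2 kcal/mol, with a margin of 0.8 kcal/mol, that span's farthest reach from its median; the margin is on the shift between the two levels alone, not on how accurate either level is.

This step by the rule: -52.0 kcal/mol plus 3.2 kcal/mol comes to -48.8 kcal/mol; at B3LYP-D3(BJ)/def2-SVP the calculation gives -48.3 kcal/mol, 0.5 kcal/mol away, inside the margin. This step's reaction energy is better taken from ωB97M-V/def2-TZVP, which on the same geometries gives -57.5 kcal/mol.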